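Which groups sit at the reacting atoms of `C[c:1]1nc[cH:5][n:8][n:4]1.C[C:3]#[C:2]Br>>C[c:1]1nc[cH:5][c:2](Br)[c:3]1C.[N:8]#[N:4]`? In `C[c:1]1nc[cH:5][n:8][n:4]1`, a six-membered ring of three nitrogen and three carbon atoms, C1 bears a methyl group and stands between N4 and an unlabelled ring nitrogen. C5 bears a hydrogen atom and stands between N8 and an unlabelled ring carbon. N4 and N8 are bonded to each other. In `C[C:3]#[C:2]Br`, C3 bears a methyl group, C2 bears a bromine atom, and a triple bond joins these two carbons.

What kind of step joins these two molecules?

As drawn, from left to right, this step is a Diels-Alder reaction of a triazine or pyridazine with an alkyne in which dinitrogen leaves in the same kinetic step.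

From the saddle point the path followed at this level leads down to the aromatic ring and dinitrogen and passes the bicyclic adduct's geometry without stopping at a minimum.

Which bonds change between the labelled atoms? The bonds C1-C3 and C5-C2 form, and the bonds C1-N4 and N8-C5 break. N4 and N8 leave as `N#N`. What remains is `C[c:1]1nc[cH:5][c:2](Br)[c:3]1C`, whose new six-membered ring holds one nitrogen atom. In it, C3 keeps its methyl group beside the methyl-bearing C1, and C2 keeps its bromine atom beside C5, which still bears hydrogen.

Counted from the separated molecules: electronic energies, gas phase, geometries from B3LYP-D3(BJ)/def2-SVP throughout.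

From B3LYP-D3(BJ)/def2-SVP to B3LYP-D3(BJ)/def2-TZVP this step's barrier goes from 21.8 kcal/mol to 24.4 kcal/mol: by +2.6 kcal/mol.

The moves of 296 steps computed alike in its class have the median +3.5 kcal/mol; between +2.7 kcal/mol and +5.0 kcal/mol fall eight of ten moves: this step lies under the lower end of that span.

For a next step of this class computed alike, add the class's median to its barrier at B3LYP-D3(BJ)/def2-SVP and allow 1.5 kcal/mol either way for the barrier at B3LYP-D3(BJ)/def2-TZVP: eight of ten or more of the steps counted came within the allowance.

With no median added, this step's two barriers, 21.8 kcal/mol and 24.4 kcal/mol, are 2.6 kcal/mol apart; after the median is added the sum, 25.3 kcal/mol, stands 0.9 kcal/mol away, within the allowance; the allowance is the greater distance from the median to an end of the span, so a step past the end nearer the median may still lie within it.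

The 296 steps counted include this step.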